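Start with the drawing. The azomethine ylide `C/[N+:1]([CH2-:6])=[CH:4]/[C:2](C)=O` has N1 in the middle, carrying a methyl group, with a carbon end on either side of it. C4 bears the acetyl group, whose carbonyl carbon is C2, and C6 is a bare methylene end. The alkene `FC(F)(F)[CH:9]=[CH2:5]` has the same split: C9 carries the trifluoromethyl group and C5 is a bare methylene end. Each partner brings one substituted carbon and one bare carbon, and two bonds form between them.

That leaves two pairings. In one, C4-C9 and C6-C5 form, and the two substituted carbons end up bonded to each other: `C/[N+:1]([CH2-:6])=[CH:4]/[C:2](C)=O.FC(F)(F)[CH:9]=[CH2:5]>>C[N:1]1[CH2:6][CH2:5][C@H:9](C(F)(F)F)[C@H:4]1[C:2](C)=O`. In the other, C4-C5 and C6-C9 form, and C5 stands between the substituted carbons: `CC(=O)/[CH:4]=[N+:1](/C)[CH2-:6].FC(F)(F)[CH:9]=[CH2:5]>>CC(=O)[C@H:4]1[N:1](C)[CH2:6][C@@H:9](C(F)(F)F)[CH2:5]1`. Either way C5-C9 and N1-C4 drop to single bonds, and the product is a five-membered ring with one nitrogen. Each pairing comes with an endo and an exo shape, which makes four paths.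

The forecaster reasoned that the bonded pairing would bring the acetyl and trifluoromethyl groups onto adjacent new ring carbons and force them into close contact. The forecaster reasoned that the apart paths would avoid this contact and should have the lower barriers. The forecaster argued that endo placement would bring the trifluoromethyl group over the ylide and add repulsion with nothing to offset it. The forecaster judged that the exo substituted carbons apart path would have the lowest barrier and that the endo substituted carbons apart path would come next. The forecaster judged that the exo substituted carbons bonded path would come third and that the endo substituted carbons bonded path would be highest.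

Unless something else is named, an energy here is an electronic energy at ωB97M-V/def2-TZVP on geometries from B3LYP-D3(BJ)/def2-SVP in the gas phase, and a barrier is counted from the separated molecules. The blind forecast that the barriers would rise in the order the exo substituted carbons apart path, the endo substituted carbons apart path, the exo substituted carbons bonded path and the endo substituted carbons bonded path does not hold: in rising order of the barrier in electronic energy above the separated molecules at ωB97M-V/def2-TZVP//B3LYP-D3(BJ)/def2-SVP in the gas phase: the endo substituted carbons bonded path, -0.2 kcal/mol, and the endo substituted carbons apart path, 0.1 kcal/mol, about the same; the exo substituted carbons apart path, 1.9 kcal/mol; the exo substituted carbons bonded path, 3.7 kcal/mol.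

Now each saddle point in turn. Bond orders are Wiberg bond orders in the IAO basis, at B3LYP-D3(BJ)/def2-SVP. The computed saddle point has C4-C9 at 2.55 Å and C6-C5 at 2.26 Å at the transition state of the endo substituted carbons bonded path. Bond by bond, C4-C9 stands at 19% of its change in bond order, and C6-C5 stands at 32% of its change in bond order. From here the ring closes, with a reaction energy of -59.3 kcal/mol in electronic energy between the separate, relaxed molecules of the two sides at ωB97M-V/def2-TZVP//B3LYP-D3(BJ)/def2-SVP in the gas phase on the endo substituted carbons bonded path.

Switching pairing, C4-C5 and C6-C9 are now the bonds to watch, and the optimised structure has C4-C5 at 2.45 Å and C6-C9 at 2.35 Å at the transition state of the exo substituted carbons apart path. For their progress, C4-C5 stands at 24% of its change in bond order, and C6-C9 stands at 27% of its change in bond order. Ring closure here brings a reaction energy of -58.4 kcal/mol in electronic energy between the separate, relaxed molecules of the two sides at ωB97M-V/def2-TZVP//B3LYP-D3(BJ)/def2-SVP in the gas phase on the exo substituted carbons apart path.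

The same two bonds in the other shape give C4-C5 at 2.41 Å and C6-C9 at 2.32 Å at the transition state of the endo substituted carbons apart path. Again bond by bond, C4-C5 stands at 26% of its change in bond order, and C6-C9 stands at 30% of its change in bond order. The product side comes with a reaction energy of -59.1 kcal/mol in electronic energy between the separate, relaxed molecules of the two sides at ωB97M-V/def2-TZVP//B3LYP-D3(BJ)/def2-SVP in the gas phase on the endo substituted carbons apart path.

Back to C4-C9 and C6-C5, this time in the remaining shape: the saddle point has C4-C9 at 2.57 Å and C6-C5 at 2.24 Å at the transition state of the exo substituted carbons bonded path. In terms of progress, C4-C9 stands at 22% of its change in bond order, and C6-C5 stands at 33% of its change in bond order. The ring then closes with a reaction energy of -57.8 kcal/mol in electronic energy between the separate, relaxed molecules of the two sides at ωB97M-V/def2-TZVP//B3LYP-D3(BJ)/def2-SVP in the gas phase on the exo substituted carbons bonded path.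

Now the barriers side by side, pair by pair. Within the endo shape, the barrier in electronic energy above the separated molecules at ωB97M-V/def2-TZVP//B3LYP-D3(BJ)/def2-SVP in the gas phase of the endo substituted carbons apart path and that of the endo substituted carbons bonded path lie 0.3 kcal/mol apart, which counts as about the same. The endo substituted carbons bonded path and the endo substituted carbons apart path lie too close to name a winner. Across the two pairings, the barrier in electronic energy above the separated molecules at ωB97M-V/def2-TZVP//B3LYP-D3(BJ)/def2-SVP in the gas phase of the exo substituted carbons apart path lies 2.1 kcal/mol above that of the endo substituted carbons bonded path. Within the bonded pairing, the barrier in electronic energy above the separated molecules at ωB97M-V/def2-TZVP//B3LYP-D3(BJ)/def2-SVP in the gas phase of the endo substituted carbons bonded path lies 3.9 kcal/mol below that of the exo substituted carbons bonded path. Over all four paths the calculation has a range of 3.9 kcal/mol between the lowest and the highest value of the barrier in electronic energy above the separated molecules at ωB97M-V/def2-TZVP//B3LYP-D3(BJ)/def2-SVP in the gas phase in the series.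

What can be said about the saddle points themselves? Within the apart pairing, C6-C9 and C4-C5 are about equally far along at the transition state of the exo substituted carbons apart path. In the other shape, at the transition state of the endo substituted carbons apart path, C6-C9 and C4-C5 are about equally far along. As for position on the path, the transition state is early in all four paths.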